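Look at what sits on the reacting atoms, class. Each partner has one carbon bearing two chlorine atoms, and that carbon is doubly bonded to a second carbon, which in turn carries a doubly bonded oxygen. You are looking at the same molecule twice, with labels that let you tell the two copies apart: `O=[C:7]=[C:4](Cl)Cl.O=[C:3]=[C:9](Cl)Cl>>O=[C:7]1[C:4](Cl)(Cl)[C:3](=O)[C:9]1(Cl)Cl`. In one partner C4 bears the chlorine atoms and C7 the oxygen; in the other C9 bears the chlorine atoms and C3 the oxygen.

What changes? Compare the two sides atom by atom. On the left you have two separate molecules with no bond between them. On the right you have one molecule, and its four-membered carbon ring runs from C7 to C4, on to C3, on to C9 and back to C7.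

Which new bonds does that ring need? C4-C3 forms and C7-C9 forms, and those are the two new bonds. Each chlorine-bearing carbon thus ends up bonded to the oxygen-bearing carbon of the other partner, and you can see the two kinds of carbon alternate around the ring.

And the old double bonds between carbons? C4-C7 drops to a single bond, and C9-C3 drops to a single bond. Both carbon-oxygen double bonds stand as drawn on both sides, and all four chlorine atoms stay on their carbons. In the product, C4 and C9 each hold two chlorine atoms and two ring bonds, while C7 and C3 each hold a doubly bonded oxygen and two ring bonds. No atom is lost, and neither side shows a formal charge.

How high is the barrier of this step? Energies are electronic, at B3LYP-D3(BJ)/def2-SVP; the barrier is counted from the complex of the two partners; each number in a solvent rests on single points at the gas-phase geometries and is set against the gas phase; 0.5 kcal/mol or less counts as about the same. The calculation gives this step a barrier of 15.7 kcal/mol in the gas phase. In acetonitrile the conductor-like model lowers the barrier by 4.2 kcal/mol and SMD lowers it by 3.6 kcal/mol. In toluene the conductor-like model lowers the barrier by 2.1 kcal/mol and SMD lowers it by 1.6 kcal/mol. Of the two solvents in the conductor-like model, acetonitrile gives the lower barrier, by 2.1 kcal/mol. The charges are IAO charges. The labelled atoms are the oxygen-bearing carbons C7 and C3 and the chlorine-bearing carbons C4 and C9, where C4-C3 and C7-C9 form and where C4-C7 and C9-C3 each drop to a single bond. The labelled atoms bear 0.11 e less charge, whatever its sign, at the transition state than at the reactant end of the path. In every 100 steps computed alike whose labelled atoms bear over 0.10 e less charge, signs aside, at the transition state, acetonitrile in the conductor-like model lowers the barrier in 31, raises it in 33 and leaves it about the same in 36: this step belongs to the 31 with the lower barrier; in SMD acetonitrile lowers this step's barrier.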